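Bonds to make and break, by atom label, for this step: `CO/[C:2](=[N:5]\C)[N-:1][N+:9]#[C:7]c1ccc(C#N)cc1>>CO[c:2]1[n:5](C)[c:7](-c2ccc(C#N)cc2)[n:9][n:1]1`. As drawn, from left to right, this step is a ring closure of an N-imidoyl nitrile imine to a 4H-1,2,4-triazole. C7-N5 forms, and no bond breaks outright. C2-N5 drops to a single bond. N1-C2 rises to a double bond. C7-N9 goes from a triple bond to a double bond, reading the product in its Kekulé form. On the left stands an open chain of five atoms in the order N5, C2, N1, N9, C7. C2 carries a methoxy group and has a double bond to N5 and a single bond to N1. N5 carries a methyl group. N1 bears the formal minus charge and N9 the formal plus charge, and neither has a substituent. C7 ends the chain and carries a phenyl ring, with a cyano group para to C7 on that ring. The new bond joins the two ends of the chain, N5 and C7. On the right stands a neutral five-membered ring with no formal charge on any atom. N5 there has three neighbours: the methyl carbon, C2 and C7. C7 has three as well: N5, N9 and the phenyl carbon. C2 has N1, N5 and the methoxy oxygen. Every barrier here is an electronic energy at B3LYP-D3(BJ)/def2-SVP; the zero of every barrier is the reactant at its lowest located minimum; the geometries are those optimised in the gas phase, and a solvent model enters by single-point energies on them. The barrier of this step is 5.4 kcal/mol in the gas phase, 6.7 kcal/mol in a conductor-like polarizable continuum model of acetonitrile, a shift of +1.3 kcal/mol with the change of medium. Taking the 44 counted steps of the class together, the shifts centre on a median of +0.9 kcal/mol, with eight of ten inside +0.3 kcal/mol to +1.4 kcal/mol; this step belongs to those counted and lies within that span. If a further step of this class is in question, add 0.9 kcal/mol to the value in the gas phase, and the result estimates that step's barrier in the conductor-like model of acetonitrile, in most cases within 0.6 kcal/mol, the span's greatest distance from the median; what the margin covers is the shift's spread among the counted steps, not a model's error; the margin of this class is larger than half of its median shift (0.6 kcal/mol against 0.9 kcal/mol): in eight of ten counted steps the barrier shifts the same way, by +0.3 kcal/mol at one end and +1.4 kcal/mol at the other. With this step's own numbers the rule reads 5.4 kcal/mol plus 0.9 kcal/mol, or 6.3 kcal/mol; in the conductor-like model of acetonitrile the calculation finds 6.7 kcal/mol, so that 0.4 kcal/mol lies between the two, inside the margin; the barrier in the gas phase, left as it is, lies 1.3 kcal/mol from the value computed in the conductor-like model of acetonitrile.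

How often such an estimate holds was counted on some computed cases of the class; for further cases it may hold less often.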